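`CC[C:8](=[CH2:7])[O:6][B:2](C)C.C[CH:5]=[O:4]`

Two bonds have to be made, C7-C5 and B2-O4, and one has to be broken, O6-B2: you can find all three in `CC[C:8](=[CH2:7])[O:6][B:2](C)C.C[CH:5]=[O:4]>>CC[C:8]([CH2:7][C@@H:5](C)[O:4][B:2](C)C)=[O:6]`. As drawn, from left to right, this step is an aldol addition of a boron enolate to an aldehyde over a ring of six in which boron passes from the enolate's oxygen to the aldehyde's.

What do you have on the left? The first molecule is the boron enolate `[CH2:7]=[C:8](CC)[O:6][B:2](C)C`. Its C7 is a terminal methylene carbon, double-bonded to C8. C8 carries an ethyl group and O6, and O6 is bonded to B2, which bears two methyl groups. The second molecule is the aldehyde `C[CH:5]=[O:4]`, where C5 is double-bonded to O4 and carries a methyl group and a hydrogen.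

And on the right? You have one molecule, the ketone `CC[C:8](=[O:6])[CH2:7][C@@H:5](C)[O:4][B:2](C)C`. Its carbonyl carbon is C8, which carries the ethyl group and is joined through the methylene carbon C7 to C5. C5 is a stereocentre, drawn with one definite configuration. It bears a methyl group, a hydrogen and O4, and O4 is bonded to B2.

What happens to the remaining bonds of the drawing? C8-O6 rises to a double bond. C7-C8 drops to a single bond, and O4-C5 drops to a single bond.

Each reaction energy is taken between the separate, relaxed molecules of the two sides; the comparison is of electronic energies in the gas phase; both levels are run on one set of geometries, from B3LYP-D3(BJ)/def2-SVP. This step's reaction energy reads -30.0 kcal/mol at M06-2X/def2-TZVP and -30.7 kcal/mol at ωB97M-V/def2-TZVP; that is a shift of -0.7 kcal/mol. Within the class, over 54 counted steps, the shift has a median of -0.7 kcal/mol, eight of ten from -1.0 kcal/mol to -0.2 kcal/mol; this step is among those counted and lies inside that span. For a further step of this class, the class's rule gives that step's reaction energy at ωB97M-V/def2-TZVP as the one at M06-2X/def2-TZVP less 0.7 kcal/mol, give or take 0.5 kcal/mol (how far that span reaches from its median); what the margin covers is the shift's spread among the counted steps, not the error of either level. On this step -30.0 kcal/mol less 0.7 kcal/mol gives -30.7 kcal/mol, which is the value computed at ωB97M-V/def2-TZVP to the tenth.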